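Can you walk me through what this step does to each atom, starting from the drawing?

Gladly; begin with the groups on and next to the reacting atoms, as drawn here: `C[C:1](C)=[O+:7][O-:6].COC(=O)C(C)(C)[SH:5]>>COC(=O)C(C)(C)[S:5][C:1](C)(C)[O:7][OH:6]`. The step drawn here, read from left to right, is an addition of the S-H bond of a single thiol molecule across a carbonyl oxide, computed in the gas phase.

The left side holds two separate molecules. The carbonyl oxide `C[C:1](C)=[O+:7][O-:6]` is a chain of C1, O7 and O6: C1 carries two methyl groups and a double bond to O7, O7 carries the formal positive charge, and O6, at the end of the chain, carries the formal negative charge. The thiol `COC(=O)C(C)(C)[SH:5]` has its S5-H5 bond on a carbon that bears two methyl groups and the ester group. The right side holds the single molecule `COC(=O)C(C)(C)[S:5][C:1](C)(C)[O:7][OH:6]`. The C1-S5 bond is new: S5 now links C1 to the carbon bearing the ester group, and C1 carries S5 and O7 beside its two methyl groups. H5 passes from S5 to O6, where the S5-H5 bond breaks and the O6-H5 bond forms. C1-O7 drops to a single bond, and the formal charges of O7 and O6 are gone.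

One set of geometries, optimised at B3LYP-D3(BJ)/def2-SVP, serves both levels; each reaction energy is taken between the separate, relaxed molecules of the two sides; electronic energies in the gas phase are used throughout. This step's reaction energy is -44.0 kcal/mol at B3LYP-D3(BJ)/def2-SVP and -37.1 kcal/mol at B3LYP-D3(BJ)/def2-TZVP: a shift of +6.9 kcal/mol. Within the class, over 92 counted steps, the same change of level shifts the reaction energy by +6.0 kcal/mol in the median, by +5.2 kcal/mol to +7.4 kcal/mol in eight of ten; among those counted, this step lies inside that span. With a further step of this class in hand, the reaction energy at B3LYP-D3(BJ)/def2-TZVP is estimated as the one at B3LYP-D3(BJ)/def2-SVP plus 6.0 kcal/mol, with a margin of 1.4 kcal/mol, as far as that span reaches from the median; that margin is on the change of level alone. For this step the rule yields -44.0 kcal/mol plus 6.0 kcal/mol, that is -38.0 kcal/mol, where B3LYP-D3(BJ)/def2-TZVP gives -37.1 kcal/mol; the difference, 0.9 kcal/mol, is inside the margin; taken over unchanged, the value at B3LYP-D3(BJ)/def2-SVP would lie 6.9 kcal/mol from the one at B3LYP-D3(BJ)/def2-TZVP.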